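Anyone who makes small rings looks first at what hangs on them. The starting material, `C[C:1](=[O:7])[CH:3]1[NH:6][C:2]1(C)C#N`, is a three-membered ring of N6, C2 and C3. N6 carries H6 and nothing else outside the ring. C3 carries one hydrogen and an acetyl group, whose carbonyl carbon is C1 and whose oxygen is O7. C2 carries a methyl group and a cyano group. The product as drawn is `C/[C:1]([OH:7])=[CH:3]/[N:6]=[C:2](/C)C#N`, an open chain with the former H6 on O7.

Set the two drawings side by side and the bond changes can be read off. C2-C3 breaks, N6-H6 breaks and O7-H6 forms. C2-N6 rises to a double bond, C1-C3 rises to a double bond, and C1-O7 drops to a single bond. The hydrogen leaves the nitrogen and lands on the acetyl oxygen in the same step. At the saddle point the reacting atoms form a ring of six atoms.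

That saddle point and the minima on both sides were optimised at B3LYP-D3(BJ)/def2-SVP in the gas phase; every other level is a single point on those geometries. Anyone planning around this ring wants two things from that. How much does the barrier differ from one level to another? And at each level, does the open chain end up above or below the ring?

Barriers are counted from the minimum at the reactant end of the path; unless something else is named they are given in electronic energy, in the gas phase, at B3LYP-D3(BJ)/def2-SVP. Begin with the level that keeps the basis set of the geometry's own level: set against B3LYP-D3(BJ)/def2-SVP, B3LYP/def2-SVP//B3LYP-D3(BJ)/def2-SVP moves the barrier, counted from the minimum at the reactant end of the path, by 0.4 kcal/mol, which counts as about the same, both in electronic energy in the gas phase. Next comes a level with a different method and a different basis set: set against B3LYP-D3(BJ)/def2-SVP, M06-2X/def2-TZVP//B3LYP-D3(BJ)/def2-SVP raises the barrier, counted from the minimum at the reactant end of the path, by 4.7 kcal/mol, both in electronic energy in the gas phase. The last level shares that basis set: set against B3LYP-D3(BJ)/def2-SVP, ωB97M-V/def2-TZVP//B3LYP-D3(BJ)/def2-SVP raises the barrier, counted from the minimum at the reactant end of the path, by 4.3 kcal/mol, both in electronic energy in the gas phase.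

So how high is the saddle point over the ring? With the saddle point and the minima on both sides kept as optimised at B3LYP-D3(BJ)/def2-SVP, the barrier in electronic energy above the minimum at the reactant end of the path in the gas phase comes to 48.4 kcal/mol at B3LYP-D3(BJ)/def2-SVP, 48.0 kcal/mol at B3LYP/def2-SVP, 53.0 kcal/mol at M06-2X/def2-TZVP and 52.7 kcal/mol at ωB97M-V/def2-TZVP.

Now the two ends of the path, in the same order, with the geometry's own level in front. The step as a whole shows a reaction energy in electronic energy between the minima at the two ends of the path at B3LYP-D3(BJ)/def2-SVP in the gas phase that comes to -2.3 kcal/mol. Beside it stands a reaction energy in electronic energy between the minima at the two ends of the path at B3LYP/def2-SVP//B3LYP-D3(BJ)/def2-SVP in the gas phase that comes to -2.5 kcal/mol. The list goes on with a reaction energy in electronic energy between the minima at the two ends of the path at M06-2X/def2-TZVP//B3LYP-D3(BJ)/def2-SVP in the gas phase that comes to 4.0 kcal/mol. It closes with a reaction energy in electronic energy between the minima at the two ends of the path at ωB97M-V/def2-TZVP//B3LYP-D3(BJ)/def2-SVP in the gas phase that comes to 5.2 kcal/mol.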